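`[cH:4]1[cH:5][n:1][n:3][cH:7][n:10]1.[CH2:11]=[CH2:2]>>[CH:4]1=[N:10][C@@H:7]2[N:3]=[N:1][C@H:5]1[CH2:11][CH2:2]2`

`[cH:4]1[cH:5][n:1][n:3][cH:7][n:10]1.C[CH:2]=[CH2:11]>>C[C@@H:2]1[C@@H:7]2[N:3]=[N:1][C@@H:5]([CH:4]=[N:10]2)[CH2:11]1`

The two reactions shown share their class: either one, taken from left to right as drawn, is a Diels-Alder reaction of an azine with an alkene or allene.

One swap between the two: the hydrogen on C2 in the hydrogen member is a methyl group in the methyl member. The left-hand side of each has the same triazine ring, running C4, C5, N1, N3, C7, N10, and an alkene with its double bond between C11 and C2: ethene in the hydrogen member, propene in the methyl member. The right-hand side of each is one bicyclic molecule with bridgeheads C5 and C7, joined by three two-atom bridges: C4-N10, N1-N3 and C11-C2. Two new bonds stand there, C5-C11 and C7-C2. C11-C2 drops to a single bond. N1-N3 and C4-N10 are double bonds on this side, while C5-N1, N3-C7, C4-C5 and C7-N10 are single bonds. The methyl group sits on C2 on both sides, directly on an atom whose bonds change: on the left it is on an alkene carbon, on the right on the carbon bonded to C7 and C11.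

Two reaction energies within 1.0 kcal/mol of each other are too close to call; otherwise the more negative one is named as the lower; the four numbers rest on the structures optimised at B3LYP-D3(BJ)/def2-SVP; the four reaction energies are electronic energies, computed for the gas phase; either member's reaction energy is a difference between the separate, relaxed molecules of the two sides: right-hand side less left-hand side.

The hydrogen member's reaction energy at B3LYP-D3(BJ)/def2-SVP amounts to -18.0 kcal/mol, the methyl member's to -16.1 kcal/mol: a difference of 1.9 kcal/mol, and the hydrogen member lies lower.

Taken at B3LYP-D3(BJ)/def2-TZVP, the reaction energy is -13.1 kcal/mol in the hydrogen member's case and -10.9 kcal/mol in the methyl member's: the hydrogen member is lower in reaction energy by 2.2 kcal/mol.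

Subtracting the hydrogen member's reaction energy from the methyl member's gives the energy of a formal exchange: the methyl member's reaction forwards, the hydrogen member's backwards.

Between B3LYP-D3(BJ)/def2-SVP and B3LYP-D3(BJ)/def2-TZVP the shifts in reaction energy are +4.9 kcal/mol for the hydrogen member, +5.2 kcal/mol for the methyl member; the difference reads +1.9 kcal/mol at B3LYP-D3(BJ)/def2-SVP and +2.2 kcal/mol at B3LYP-D3(BJ)/def2-TZVP and so changes by 0.3 kcal/mol.

The count for this class covers 319 pairs built from 277 reactions: signs aside, the median is 5.9 kcal/mol for a reaction energy's shift and 0.6 kcal/mol for a difference's change, and 1.2 kcal/mol bounds the change in eight pairs out of ten; 233 pairs can be ranked at B3LYP-D3(BJ)/def2-SVP, and at B3LYP-D3(BJ)/def2-TZVP the ranking is unchanged in 206, reversed in none and lost, as too close, in 27; this pair is one of the pairs counted for the class.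

If a further pair from the class is to be judged, estimate the difference at B3LYP-D3(BJ)/def2-TZVP by the one at B3LYP-D3(BJ)/def2-SVP; eight times out of ten the two lie within 1.2 kcal/mol; the lower member stays the lower in 206 of 233 pairs that can be ranked; one reaction energy alone shifts by 5.9 kcal/mol in the median, at least double the 0.6 kcal/mol of a difference; the 1.2 kcal/mol reflects how the differences scatter, not how accurate either level is.

In this pair the difference changes by 0.3 kcal/mol, within the rule's 1.2 kcal/mol; the ranking is the same both times: the hydrogen member lies lower at B3LYP-D3(BJ)/def2-SVP and at B3LYP-D3(BJ)/def2-TZVP.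

How often such an estimate holds was counted on some computed cases of the class; for further cases it may hold less often.

B3LYP-D3(BJ)/def2-TZVP puts the reaction energies too high: on the same geometries ωB97M-V/def2-TZVP gives -21.1 kcal/mol for the hydrogen member and -19.5 kcal/mol for the methyl member.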